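What happens, bond by bond, in the step `FC(F)[C:4]#[N+:3][S-:8].C[C:9](C)=[N:1]C(F)(F)F>>C[C:9]1(C)[C:4](C(F)F)=[N:3][S:8][N:1]1C(F)(F)F`, and how high is its barrier?

Two bonds form, C4-C9 and S8-N1, and no bond breaks. Both reactants give up multiple-bond character: C4-N3 is drawn as a triple bond on the left and as a double bond on the right, and C9-N1 drops to a single bond. Partner A is `FC(F)[C:4]#[N+:3][S-:8]`, which bears N3, C4 and S8, and partner B is `C[C:9](C)=[N:1]C(F)(F)F`, which bears N1 and C9. As drawn, from left to right, this step is a 1,3-dipolar cycloaddition of a nitrile sulfide to an imine. This way round is computed here as a rival to the other one; whether partners of these two kinds take it in an experiment is not said here.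

The product, `C[C:9]1(C)[C:4](C(F)F)=[N:3][S:8][N:1]1C(F)(F)F`, holds a five-membered ring. C4 carries a difluoromethyl group, C9 carries two methyl groups, and N1 carries a trifluoromethyl group. In partner A, S8 bears the formal negative charge and N3 the formal positive one. In the product, C9 has four neighbours, none of them hydrogen: two methyl carbons, C4 and N1. The open questions are these. How far has each new bond come at the saddle point? Does an intermediate lie on the way? What does the climb cost, and where does the step end?

Take the new bonds at the saddle point. The optimised structure has C4-C9 at 2.11 Å and S8-N1 at 2.57 Å at the transition state. The path ends with C4-C9 measuring 1.55 Å at the product end of the path and S8-N1 measuring 1.76 Å. Bond orders give a second measure of progress. By bond order is meant the Wiberg bond order in the IAO basis, at B3LYP-D3(BJ)/def2-SVP. The saddle point carries a C4-C9 bond order of 0.36 at the transition state and an S8-N1 bond order of 0.26. In terms of progress, C4-C9 has covered 38% of the way to its product bond order, and S8-N1 has covered 28% of the way to its product bond order. On average the two forming bonds stand at 33% of their change in bond order, and the saddle point is early. The saddle point also carries a C4-N3 bond order of 2.04 at the transition state and a C9-N1 bond order of 1.48. On the question of an intermediate, the path has a single stage.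

Now the energy of the step. Unless something else is named, an energy here is an electronic energy at ωB97M-V/def2-TZVP on geometries from B3LYP-D3(BJ)/def2-SVP in the gas phase, and a barrier is counted from the separated molecules. For this climb the calculation gives a barrier in electronic energy above the separated molecules at ωB97M-V/def2-TZVP//B3LYP-D3(BJ)/def2-SVP in the gas phase that comes to 13.2 kcal/mol. What does it cost to bend each partner into shape, and what comes back from their contact? The electronic distortion energy of partner A at B3LYP-D3(BJ)/def2-SVP in the gas phase, 18.5 kcal/mol, is larger than that of partner B, 10.1 kcal/mol. The 18.5 kcal/mol of electronic energy to distort partner A, the 10.1 kcal/mol of electronic energy to distort partner B and the electronic interaction energy of -21.7 kcal/mol between them add up to the barrier of 6.9 kcal/mol in electronic energy above the separated molecules at B3LYP-D3(BJ)/def2-SVP in the gas phase. Which pairing of frontier orbitals has the smaller gap? The gap from the HOMO of partner B to the LUMO of partner A at B3LYP-D3(BJ)/def2-SVP, 6.3 eV, is larger than the gap from the HOMO of partner A to the LUMO of partner B at B3LYP-D3(BJ)/def2-SVP, 5.4 eV. Where does the step end? For the drawn equation the calculation finds a -41.5 kcal/mol reaction energy in electronic energy between the separate, relaxed molecules of the two sides at ωB97M-V/def2-TZVP//B3LYP-D3(BJ)/def2-SVP in the gas phase.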